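`O=[C:7]=[CH:4]F.C[C:5]1=[CH:1]C1`

Two bonds have to be made: C4-C5 forms and C7-C1 forms. No bond is marked as broken. The partners are `O=[C:7]=[CH:4]F` and `C[C:5]1=[CH:1]C1`, and the product is `C[C@:5]12C[C@H:1]1[C:7](=O)[C@@H:4]2F`. In the ketene C4 carries the fluorine and is drawn with a double bond to the carbonyl carbon C7; in the product C4-C7 drops to a single bond. In the cyclopropene C5 carries the methyl group and is drawn with a double bond to C1; in the product C1-C5 drops to a single bond as well. C4 is joined to C5 and C7 to C1, so a four-membered ring closes, and it shares one edge with the three-membered ring that the cyclopropene brings along.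

How high is the saddle point of this step, and how does the answer depend on what is counted as the barrier? A convention comes before any value: barriers are counted from the separated molecules; unless something else is named they are given in electronic energy, in the gas phase, at ωB97M-V/def2-TZVP//B3LYP-D3(BJ)/def2-SVP. For this step the calculation finds a 5.6 kcal/mol barrier in electronic energy above the separated molecules at ωB97M-V/def2-TZVP//B3LYP-D3(BJ)/def2-SVP in the gas phase.

What does the kind of energy do to this value? With the vibrational ground state included, the same saddle point stands as a 7.1 kcal/mol barrier in electronic energy with zero-point energy above the separated molecules at ωB97M-V/def2-TZVP//B3LYP-D3(BJ)/def2-SVP in the gas phase. The enthalpy of activation is the enthalpy of the saddle point minus that of the starting molecules, that is, the electronic energy difference corrected for zero-point and thermal energy and for the pressure-volume term. Computed in this way, the step has a 6.4 kcal/mol barrier in enthalpy above the separated molecules at ωB97M-V/def2-TZVP//B3LYP-D3(BJ)/def2-SVP in the gas phase. As for the size of that correction, going from electronic energy to enthalpy at B3LYP-D3(BJ)/def2-SVP in the gas phase moves the barrier, counted from the separated molecules, by 0.8 kcal/mol, which counts as about the same. The free energy comes next, and the calculation yields a 19.4 kcal/mol barrier in free energy (harmonic, 1 atm) above the separated molecules at ωB97M-V/def2-TZVP//B3LYP-D3(BJ)/def2-SVP in the gas phase. As a shift, going from electronic energy to free energy (harmonic, 1 atm) at B3LYP-D3(BJ)/def2-SVP in the gas phase raises the barrier, counted from the separated molecules, by 13.8 kcal/mol. How are the low vibrational modes handled? With the other treatment of them the result is a 19.7 kcal/mol barrier in free energy (low modes after Grimme, 1 atm) above the separated molecules at ωB97M-V/def2-TZVP//B3LYP-D3(BJ)/def2-SVP in the gas phase. Which standard state is meant? For the other one the harmonic value is a 17.5 kcal/mol barrier in free energy (harmonic, 1 M) above the separated molecules at ωB97M-V/def2-TZVP//B3LYP-D3(BJ)/def2-SVP in the gas phase, and with both changes made the computed result is a 17.8 kcal/mol barrier in free energy (low modes after Grimme, 1 M) above the separated molecules at ωB97M-V/def2-TZVP//B3LYP-D3(BJ)/def2-SVP in the gas phase.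

What do other levels of theory give on unchanged geometries? Set side by side, keeping the structures of the saddle point and of the minima on both sides as B3LYP-D3(BJ)/def2-SVP gave them, the barrier in electronic energy above the separated molecules in the gas phase is 1.9 kcal/mol at B3LYP-D3(BJ)/def2-SVP, 4.5 kcal/mol at M06-2X/6-31G(d), 5.1 kcal/mol at ωB97X-D/def2-SVP, 6.3 kcal/mol at ωB97X-D/def2-TZVP and 5.6 kcal/mol at ωB97M-V/def2-TZVP. Against the level of the geometry itself, in electronic energy in the gas phase, the change from B3LYP-D3(BJ)/def2-SVP to M06-2X/6-31G(d)//B3LYP-D3(BJ)/def2-SVP raises the barrier, counted from the separated molecules, by 2.6 kcal/mol. Likewise, in electronic energy in the gas phase, the change from B3LYP-D3(BJ)/def2-SVP to ωB97X-D/def2-SVP//B3LYP-D3(BJ)/def2-SVP raises the barrier, counted from the separated molecules, by 3.3 kcal/mol. Finally, in electronic energy in the gas phase, the change from B3LYP-D3(BJ)/def2-SVP to ωB97X-D/def2-TZVP//B3LYP-D3(BJ)/def2-SVP raises the barrier, counted from the separated molecules, by 4.4 kcal/mol.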